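In `COC(=O)[C:9](C#N)=[N+:7]=[N-:2].O=[N+]([O-])[CH:8]=[CH2:1]>>COC(=O)[C@:9]1(C#N)[N:7]=[N:2][C@@H:8]([N+](=O)[O-])[CH2:1]1`, a methyl ester group and a cyano group sit on the diazo carbon C9, and a nitro group sits on the alkene carbon C8. The step drawn here, read from left to right, is a 1,3-dipolar cycloaddition of a diazo compound to an alkene.

The diazo compound carries no hydrogen on C9. That carbon holds three things: the ester group, joined through its carbonyl carbon; the cyano group, joined through its carbon; and a chain of two nitrogens. N7 is the inner nitrogen of that chain, bonded to C9 and drawn with a formal plus charge. N2 is the terminal nitrogen, drawn with a formal minus charge. The other molecule is nitroethene. Its carbon C8 bears the nitro group, joined through nitrogen, and one hydrogen, and its carbon C1 is a methylene end with two hydrogens.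

Two new bonds form, and each joins an end of the diazo unit to an end of the alkene. C9-C1 forms between the diazo carbon and the methylene end. N2-C8 forms between the terminal nitrogen and the carbon that bears the nitro group. C9-N7 drops to a single bond, and C1-C8 drops to a single bond. N7-N2 is drawn as a double bond on both sides of the arrow. The ester, cyano and nitro groups stay as drawn on their carbons.

The product holds a new ring of five atoms: C9, N7, N2, C8 and C1. N7 and N2 are now drawn neutral, with the formal charges of the diazo unit gone. C9 now bears the ester group, the cyano group, N7 and C1, and C8 bears the nitro group, a hydrogen, N2 and C1. Both C9 and C8 are stereocentres as drawn.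

B3LYP-D3(BJ)/def2-SVP for energies, geometries and harmonic frequencies alike, ideal gases at 298.15 K and 1 atm each; in this class two molecules meet at the saddle point, and barriers count from the separated molecules. Added here are the changes in zero-point energy and thermal enthalpy and the entropy term, which is minus the temperature times the change in entropy. In electronic energy 14.7 kcal/mol, in free energy 28.3 kcal/mol: this reaction's correction comes to +13.6 kcal/mol. Two molecules become one unit at the saddle point, so free motion turns into vibration: the entropy term alone comes to +13.1 kcal/mol. 641 reactions counted for the class: a median correction of +14.4 kcal/mol, four in five between +13.4 kcal/mol and +15.5 kcal/mol; here it lies inside that range. For a further reaction of the class: its electronic barrier plus 14.4 kcal/mol, margin 1.1 kcal/mol: enough in at least four of five counted reactions. Here: 29.1 kcal/mol by the sum, 28.3 kcal/mol by the calculation: 0.8 kcal/mol apart, inside the margin.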